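How high is the barrier of this step, and how much does that number differ from one level of theory to another?

Let us begin with the bonds, reading them off the drawing: `CC(C)(C)[C:2]#[N+:6][CH-:9][C:5](C(F)(F)F)=[CH2:4]>>CC(C)(C)[C:2]1=[N:6][CH:9]=[C:5](C(F)(F)F)[CH2:4]1`. C2-C4 forms, and it is the one new bond; the drawing shows no bond that breaks. The other drawn changes lie along the chain between those two atoms. C5-C4 drops to a single bond, C9-C5 rises to a double bond, and C2-N6, drawn triple on the left, stands double on the right.

Now look at what sits on these atoms. C2 carries the tert-butyl group, C5 carries the trifluoromethyl group, and C4 is a methylene end. C9 bears one hydrogen on both sides and C4 bears two on both sides, so no hydrogen moves. On the left, N6 has a formal plus charge and C9 a formal minus charge; on the right, both charges are gone. The chain runs C2, N6, C9, C5, C4, so joining its two ends gives a ring of five atoms in the product.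

The step drawn here, read from left to right, is a 1,5-electrocyclisation of a C-vinyl nitrile ylide.

Three questions are open. How high does the saddle point stand above the reactant? How much energy separates the product from the reactant? And how far do those two numbers differ from level to level?

The saddle point and the minima on both sides were optimised at B3LYP-D3(BJ)/def2-SVP, and every other level here is a single point on those structures. Notice what stays fixed from now on: the positions of the atoms. Only the energy evaluated on them is new, so read each figure with its level attached, the way you read a quantity with its unit.

Here the level is B3LYP-D3(BJ)/def2-SVP in the gas phase, energies are told in electronic energy and a barrier is measured from the reactant at its lowest located minimum, save where something else is named. For the saddle point, the calculation finds a 14.3 kcal/mol barrier at B3LYP-D3(BJ)/def2-SVP in the gas phase, in electronic energy, above the reactant at its lowest located minimum. The product side comes with a reaction energy of -40.4 kcal/mol at B3LYP-D3(BJ)/def2-SVP in the gas phase, in electronic energy, between the reactant and the product, each at its lowest located minimum.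

Next, take M06-2X/def2-TZVP on the same structures. Its figure for the saddle point is a 12.9 kcal/mol barrier at M06-2X/def2-TZVP//B3LYP-D3(BJ)/def2-SVP in the gas phase, in electronic energy, above the reactant at its lowest located minimum. For the product side it has a reaction energy of -46.5 kcal/mol at M06-2X/def2-TZVP//B3LYP-D3(BJ)/def2-SVP in the gas phase, in electronic energy, between the reactant and the product, each at its lowest located minimum. How far does that barrier lie from the one at the level of the geometries? Set against B3LYP-D3(BJ)/def2-SVP, M06-2X/def2-TZVP//B3LYP-D3(BJ)/def2-SVP lowers the barrier, counted from the reactant at its lowest located minimum, by 1.4 kcal/mol; both barriers are in electronic energy in the gas phase.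

One further single point remains, again on those same structures. Its figure for the saddle point is a 13.2 kcal/mol barrier at PBE0-D3(BJ)/def2-SVP//B3LYP-D3(BJ)/def2-SVP in the gas phase, in electronic energy, above the reactant at its lowest located minimum. On the product side stands a reaction energy of -47.4 kcal/mol at PBE0-D3(BJ)/def2-SVP//B3LYP-D3(BJ)/def2-SVP in the gas phase, in electronic energy, between the reactant and the product, each at its lowest located minimum. The same question applies to this barrier. Set against B3LYP-D3(BJ)/def2-SVP, PBE0-D3(BJ)/def2-SVP//B3LYP-D3(BJ)/def2-SVP lowers the barrier, counted from the reactant at its lowest located minimum, by 1.1 kcal/mol; both barriers are in electronic energy in the gas phase.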